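Take the drawing and ask what sits on and next to the atoms that react: `COC(=O)[C:10]1=[C:8](C(F)(F)F)[C@H:3]2[CH:4]=[CH:11][C@@H:6]1[C:2](=O)[O:7]2>>O=[C:2]=[O:7].COC(=O)[c:10]1[cH:6][cH:11][cH:4][cH:3][c:8]1C(F)(F)F`. The step drawn here, read from left to right, is a retro-Diels-Alder loss of carbon dioxide from the bicyclic adduct of a 2-pyrone and an alkyne. Where do you look? At the two bridgeheads, C3 and C6. Each bears one hydrogen. C3 carries the oxygen O7, and C6 carries the carbonyl carbon C2. Beside C3 stands C8, which bears the trifluoromethyl group. Beside C6 stands C10, which bears the methyl ester group. What joins the bridgeheads? Three bridges of two atoms each: C8=C10 and C4=C11, both drawn as double bonds, and the lactone link of C2 and O7. The two carbon bridges and the bridgeheads make up a six-membered carbon ring. Which bonds must break? Two of them: C6-C2 and C3-O7. That frees the lactone link as carbon dioxide, in which O7-C2 rises to a double bond. And the six-membered ring? C6-C11, C6-C10, C4-C3 and C3-C8, drawn single in the reactant, gain double-bond character, while C11-C4 and C10-C8 give up their localised double bonds. The new ring is a benzene ring, and C3 and C6 are now ring carbons, each bearing its hydrogen and two ring neighbours. B3LYP-D3(BJ)/def2-SVP, gas phase, for energies, geometries and harmonic frequencies alike; in this class one molecule passes through the saddle point, and both barriers count from the reactant at its lowest located minimum. At absolute zero the vibrations still hold energy, the zero-point energy; its change up to the saddle point corrects the electronic barrier. For this step the calculation gives 15.9 kcal/mol in electronic energy and 14.1 kcal/mol with zero-point energy: its correction is -1.8 kcal/mol. Over 356 counted steps of the class: a median correction of -1.7 kcal/mol, -1.9 kcal/mol to -1.5 kcal/mol for four in five; this step's correction lies inside that range. With only the electronic barrier of a further step in hand: take off 1.7 kcal/mol, keep 0.2 kcal/mol as margin; at least four of five counted steps lay inside. The rule's answer for this step is 14.2 kcal/mol, the calculated barrier 14.1 kcal/mol; they part by 0.1 kcal/mol: inside the margin.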